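Let us begin with what the forecaster can see: the structures, the bonds that change and the question asked of them. What it cannot see is any number from the calculation. We put the step on the board: `c1(ncnc2n([C@@H]3O[C@@H]([C@@H](O)[C@H]3O)CO)cnc12)C[S:1][CH2:7].C(#N)[CH:4]=[CH2:3]>>c1nc2c(ncnc2C[S:1][CH2:7][CH2:3][CH:4]C#N)n1[C@H]1[C@H](O)[C@@H]([C@@H](CO)O1)O`.

The drawing shows an attack of a carbon radical on an alkene bearing an acceptor group.

Let us read the drawing together. On the left, C7 is a methylene end that bears the unpaired electron and is bonded to S1. The sulfur carries a second carbon, and that carbon is joined to the ring system with the sugar on it. In the acrylonitrile, C3 is the unsubstituted end of the alkene and C4 bears the cyano group. On the right, C7-C3 forms and the unpaired electron is drawn on C4.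

Now we follow the forecaster's thinking. The forecaster reasoned that the sulfur lone pair should stabilise the radical at C7 and make it nucleophilic. It expected such a radical to suit the low-lying acceptor orbital of the alkene. The forecaster argued that a new carbon-carbon bond and a radical delocalised by the cyano group should make the step clearly exothermic. The forecaster concluded that the transition state should be early. It reasoned that the sulfur stabilisation lost at C7 should keep the barrier from vanishing. It also thought that any attractive contact between the partners would add to the climb if lost at the saddle point. The forecaster judged that the entropy cost of association should be largely paid before the climb begins. For an early addition of this kind, it expected the forming C7-C3 bond to be long.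

Now we need an energy. Barriers start from the complex of both partners, as gas-phase free energy (298 K and 1 atm, low modes after Grimme).

Both geometries and energies were produced by the neural network potential OrbMol v2.

The climb comes out as a barrier of 12.8 kcal/mol. The blind forecast of 8.5 kcal/mol for the barrier lies 4.3 kcal/mol under the calculated value. The barrier starts from a single conformer and arrangement of the partners, and a lower one is not ruled out.

Across the saddle point, the overall balance of the step is a reaction energy of -14.6 kcal/mol between the two end minima.

Let us write the geometries side by side. The alkene carbons give C3-C4 measuring 1.33 Å at the reactant end, C3-C4 at 1.36 Å in the transition structure and C3-C4 at 1.49 Å in the path's last minimum. On the sulfur side we have S1-C7 measuring 1.70 Å at the path's start, S1-C7 at 1.71 Å in the transition structure and S1-C7 at 1.82 Å at the path's product end. For the new bond we write C7-C3 at 1.54 Å at the product end of the path and C7-C3 at 2.25 Å at the transition state. The guess of 2.30 Å for C7-C3 is 0.05 Å longer than the calculated value. The potential was trained to match ωB97M-V in def2-TZVPD.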